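`C[N:10]=[C:2]=[N:8]c1ncco1.C[C:7](=[O:6])[OH:1]`

The bonds at stake, N8-H1, C2-O6 and O1-H1, are read off the drawn reaction `C[N:10]=[C:2]=[N:8]c1ncco1.C[C:7](=[O:6])[OH:1]>>C/[N:10]=[C:2](/[NH:8]c1ncco1)[O:6][C:7](C)=[O:1]`. The step drawn here, read from left to right, is an addition of a carboxylic acid to a carbodiimide over a ring of six, giving the O-acylisourea. Two molecules stand on the left and one on the right. The carbodiimide `C[N:10]=[C:2]=[N:8]c1ncco1` has C2 as its central carbon, drawn with one double bond to N8 and one to N10. N10 carries a methyl group. N8 carries an oxazole, a ring of five atoms, attached through the ring carbon that lies between the ring nitrogen and the ring oxygen. The partner `C[C:7](=[O:6])[OH:1]` is acetic acid: C7 carries a methyl group, O6 is its carbonyl oxygen and O1 its hydroxyl oxygen, the bearer of H1. The product `C/[N:10]=[C:2](/[NH:8]c1ncco1)[O:6][C:7](C)=[O:1]` contains all the atoms of both. O1-H1 breaks, and the former H1 is found on N8, where N8-H1 forms. N8-C2 drops to a single bond. C2-O6 forms and joins the two molecules through the carbonyl oxygen of the acid. O6-C7 drops to a single bond, and O6 is now the bridge between C2 and C7. C7-O1 rises to a double bond: O1 is now the carbonyl oxygen of an acetyl group on O6. The class is one in which two molecules become one; everything here is at B3LYP-D3(BJ)/def2-SVP in the gas phase, the geometries and harmonic frequencies too; both reaction energies are taken between the separate, relaxed molecules of the two sides, the reactant side's energy being taken off the product side's. This step has an electronic reaction energy of -15.5 kcal/mol; with zero-point energy it stands at -13.2 kcal/mol: a correction of +2.3 kcal/mol. Joining two molecules into one turns part of their free motion into vibrations; each vibration holds zero-point energy even at absolute zero, and the product side carries more of that energy: the surplus is the correction. For the 30,156 computed steps of whatever class in which two molecules become one, the largest with 28 non-hydrogen atoms, the median correction is +4.5 kcal/mol, four in five from +3.4 kcal/mol to +5.6 kcal/mol; a step of an unknown class can go by the rule by the count of molecules: add 4.5 kcal/mol to its electronic reaction energy, with a margin of 1.1 kcal/mol. That margin comes from the classes counted, most of them cycloadditions, and holds less often outside them. Among 71 counted steps of this class the median correction is +2.7 kcal/mol; +2.5 kcal/mol to +3.0 kcal/mol holds four in five; this step lies under that range. The class's rule gives a further step's reaction energy with zero-point energy as its electronic reaction energy plus 2.7 kcal/mol, and its margin is 0.3 kcal/mol, that range's farthest reach from its median, which covers at least four in five of the counted steps; the two margins come from how far the corrections scatter; the error of the level itself is in neither. This step by the count of molecules: -11.0 kcal/mol, against -13.2 kcal/mol from the calculation, a gap of 2.2 kcal/mol, outside the count's margin of 1.1 kcal/mol. With the class's median instead, -15.5 kcal/mol plus 2.7 kcal/mol makes -12.8 kcal/mol, 0.4 kcal/mol away from the computed -13.2 kcal/mol, outside the class's margin of 0.3 kcal/mol; on this step the class's rule is the closer of the two.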